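`CO[C:5](=[CH2:8])[N-:2][N+:7]#[C:6]C[Si](C)(C)C`

The reactant is an open chain. C5 carries a methoxy group and is doubly bonded to the methylene end C8, which carries two hydrogen atoms. The third neighbour of C5 is N2, which bears a formal negative charge. N2 is bonded to N7, which bears a formal positive charge and is triply bonded to C6. C6 carries a trimethylsilylmethyl group. Neither nitrogen atom carries a hydrogen atom or any other substituent. The chain C8, C5, N2, N7, C6 has C6 and C8 at its termini. The reaction as drawn is `CO[C:5](=[CH2:8])[N-:2][N+:7]#[C:6]C[Si](C)(C)C>>CO[C:5]1=[N:2][N:7]=[C:6](C[Si](C)(C)C)[CH2:8]1`. The step drawn here, read from left to right, is a 1,5-electrocyclisation of an N-vinyl nitrile imine.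

One bond forms, C6-C8, and it joins the two termini of that chain. The drawn product contains a five-membered ring that holds two adjacent nitrogen atoms and three carbon atoms. The methoxy group stays on C5 and the trimethylsilylmethyl group stays on C6. In the drawing, N2-C5 rises to a double bond and C5-C8 drops to a single bond. C6-N7 is drawn triple on the left and double on the right. Both formal charges are gone from the drawn product. The drawing leaves open where the transition state lies on the path, how high it stands and how far the bond change has come there.

Here the level is B3LYP-D3(BJ)/def2-SVP in the gas phase, energies are told in electronic energy and a barrier is measured from the minimum at the reactant end of the path, save where something else is named. Bond orders are Wiberg bond orders in the IAO basis and charges are IAO charges. The distance to watch is C6-C8: at 2% of the stretch of the path in which the bonds change, the electronic energy at B3LYP-D3(BJ)/def2-SVP in the gas phase is 10.3 kcal/mol above the minimum at the reactant end of the path, with C6-C8 at 2.73 Å (bond order 0.13).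

Where does the transition state lie? The transition state is reached at 26% of the stretch of the path in which the bonds change. How high does it stand? The calculation returns a barrier of 12.5 kcal/mol above the minimum at the reactant end of the path, in electronic energy at B3LYP-D3(BJ)/def2-SVP in the gas phase and a barrier of 10.4 kcal/mol above the minimum at the reactant end of the path, in electronic energy at ωB97M-V/def2-TZVP//B3LYP-D3(BJ)/def2-SVP in the gas phase. How far has the bond change come at this saddle point? Judged by how far the bond change has come at the transition state, 23% (under 40% early, over 60% late), the transition state is early; the per cent of the stretch says where it lies on the way, which is another measure. The path runs in one stage.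

At which point of the stretch does the new bond reach the middle of its change? C6-C8 has made half of its change by 48% of the stretch of the path in which the bonds change. The atoms to look at now are C6 and C8: at 96% of the stretch of the path in which the bonds change, the electronic energy at B3LYP-D3(BJ)/def2-SVP in the gas phase is 25.5 kcal/mol below the minimum at the reactant end of the path, with C6-C8 at 1.70 Å (bond order 0.94). The path goes on beyond the point at 96% of that stretch: the energy there is still 17.9 kcal/mol above the minimum at the product end of the path. The step comes with a reaction energy of -43.4 kcal/mol between the minima at the two ends of the path, in electronic energy at B3LYP-D3(BJ)/def2-SVP in the gas phase. With the geometries unchanged, a better level, ωB97M-V/def2-TZVP, gives this step a reaction energy of -53.5 kcal/mol.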